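`Clc1ccccc1[C:7]1=[CH:8][CH2:4]O[CH2:1]1>>Clc1ccccc1-[c:7]1[cH:8][cH:4]o[cH:1]1.[H][H]`

`Fc1ccc([C:7]2=[CH:8][CH2:4]O[CH2:1]2)cc1>>Fc1ccc(-[c:7]2[cH:8][cH:4]o[cH:1]2)cc1.[H][H]`

As drawn, from left to right, either reaction is a loss of dihydrogen from a five-membered ring (a 1,4-elimination across the ring).

The single change between the two structures is the halogen on the aryl group at C7. The 2-chlorophenyl member has chlorine on the phenyl carbon right beside the one bonded to C7; the 4-fluorophenyl member has fluorine on the phenyl carbon opposite that one. Everything else is shared. Each reactant is a dihydrofuran: a five-membered ring of C1, the oxygen, C4, C8 and C7, with C8-C7 drawn as the double bond. C1 and C4 are the two methylene carbons, both bonded to the ring oxygen. In both members, H4-C4 breaks, C1-H1 breaks and H4-H1 forms, taking one hydrogen from each methylene. Inside the ring, C8-C7 drops to a single bond, C4-C8 rises to a double bond and C7-C1 rises to a double bond. Note the position: the aryl group sits on C7, which carries no departing hydrogen. C7 is bonded directly to C1, one of the two carbons that give up a hydrogen, and it reaches C4 through C8. The halogen stands out on the phenyl ring, off the reacting atoms. Each member gives a furan with its aryl group on C7, plus one molecule of dihydrogen.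

Either member's barrier starts from the reactant at its lowest located minimum; the numbers compared are barriers at B3LYP-D3(BJ)/def2-SVP in the gas phase; the geometries come from B3LYP-D3(BJ)/def2-SVP for both kinds of energy, the harmonic frequencies from the same level; at 1.0 kcal/mol or less a gap counts as too close to call; for the free energies every molecule counts as an ideal gas at 1 atm and 298.15 K.

In electronic energy the barrier is 50.4 kcal/mol for the 2-chlorophenyl member and 51.5 kcal/mol for the 4-fluorophenyl member; between the two lies a gap of 1.1 kcal/mol, the 2-chlorophenyl member being the lower.

In free energy one finds a barrier of 46.9 kcal/mol for the 2-chlorophenyl member and of 47.7 kcal/mol for the 4-fluorophenyl member; the gap, 0.8 kcal/mol, is too close to call.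

From electronic energy to free energy the 2-chlorophenyl member's barrier moves by -3.5 kcal/mol and the 4-fluorophenyl member's by -3.8 kcal/mol; with its sign, as the 4-fluorophenyl member's barrier less the 2-chlorophenyl member's, the gap reads +1.1 kcal/mol and then +0.8 kcal/mol: a move of 0.3 kcal/mol.

Across 213 counted pairs of 178 reactions in this class, a barrier's move has a median size of 4.1 kcal/mol, a gap's move one of 0.3 kcal/mol, and eight of ten gaps move by no more than 0.6 kcal/mol; where the gap is called in electronic energy, in 60 pairs, the order holds in free energy in 41, turns in none and is too close to call in 19; this pair is among those counted.

When a further pair of the class is taken up, the gap in electronic energy stands for the gap in free energy, give or take 0.6 kcal/mol in eight cases of ten; the barriers themselves move at least twice as far: 4.1 kcal/mol in the median against 0.3 kcal/mol; what is counted is what the change of the kind of energy does to a pair's gap, not the error of the harmonic treatment.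

This pair's own move of the gap, 0.3 kcal/mol, lies within the 0.6 kcal/mol that covers eight cases of ten; the order of the two is called in electronic energy and too close to call in free energy.

How often such an estimate holds was counted on some computed cases of the class; for further cases it may hold less often.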